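Let us start with what the forecaster could see, and what not. It could see the two structures, `C=C(/C=C(/C)N)ON` on the left and `C=C=CC(C)(N)ON` on the right, the list of bonds that change, and the method to be used. It saw no energy, no length and no bond order from the calculation. You are in the same position for the next few minutes, so look at the drawing with me.

What has to happen? The labelled reaction is `C=[C:7]([O:5]N)/[CH:1]=[C:9](/C)N>>C=[C:7]=[CH:1][C:9](C)(N)[O:5]N`. The oxygen O5 carries an amino group and sits on C7. In the product it sits on C9, the carbon that also bears a methyl group and an amino group. So C7-O5 breaks and C9-O5 forms. Between the two carbons lies C1, and that gives you the ring of the transition state: C7, C1, C9 and O5, four atoms. In the drawn structures C9-C1 drops to a single bond, and C7-C1 rises to a double bond. C7 keeps its double bond to the methylene end, so it becomes the middle carbon of an allene.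

How did the forecaster go from here to a barrier? The forecaster reasoned that a thermal shift of a group across three carbons would lack a path with good orbital overlap, so it should be costly. It thought that two things should soften the cost. The amino group on C9 was expected to push electrons into the carbon chain, and the nitrogen on O5 was expected to make the oxygen a reasonable leaving group. The forecaster pictured a transition state with separated charge, and it pictured the oxygen as negative and the three carbons as an allyl cation supported by the amino group. It reasoned that the cyclic arrangement would compensate this separation only in part when no medium surrounds the molecule. The barrier should therefore stay high, the forecaster concluded, though below what a shift with no such help would cost.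

And the geometry? The forecaster pictured O5 bridging C7 and C9, and it expected both partial bonds to be stretched and close to each other in length. It guessed the forming bond to be a little shorter than the breaking one. For the position of the saddle point on the path, the forecaster concluded that the transition state would be central.

Now the calculation. What does the path look like? Here the path has a single stage, and the saddle point carries a single imaginary frequency of 495i cm-1. For the two bonds to oxygen the calculation gives lengths of 2.01 Å for C9-O5 and 1.83 Å for C7-O5 at the transition state. For your bearings at the two ends, it gives C7-O5 measuring 1.39 Å at the reactant end of the path and C9-O5 measuring 1.45 Å at the product end of the path.

How far have the bonds changed at that point? A word on definitions: the bond orders are of Wiberg's kind, in the IAO basis and the charges are IAO charges, at B3LYP-D3(BJ)/def2-SVP. The calculation gives a bond order of 0.35 for C9-O5 at the transition state and a bond order of 0.46 for C7-O5. In the carbon chain it gives a bond order of 1.10 for C9-C1 and a bond order of 1.60 for C7-C1. As a summary of the two bonds to oxygen, on average the two forming and breaking bonds stand at 47% of their change in bond order.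

What about the charges? On the oxygen the calculation finds O5 with a charge of -0.29 e at the reactant end of the path and then O5 with a charge of -0.38 e at the transition state. On the receiving carbon it finds C9 with a charge of 0.15 e at the reactant end of the path and C9 with a charge of 0.30 e at the transition state.

Now you need the energy, and with it the convention: barriers are counted from the minimum at the reactant end of the path; unless something else is named they are given in electronic energy, in the gas phase, at ωB97M-V/def2-TZVP//B3LYP-D3(BJ)/def2-SVP. How high is the climb? The calculation gives a barrier of 57.7 kcal/mol in electronic energy above the minimum at the reactant end of the path at ωB97M-V/def2-TZVP//B3LYP-D3(BJ)/def2-SVP in the gas phase. Across the whole step it gives a reaction energy of 11.4 kcal/mol in electronic energy between the minima at the two ends of the path at ωB97M-V/def2-TZVP//B3LYP-D3(BJ)/def2-SVP in the gas phase.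

That leaves the comparison, item by item. On the position of the saddle point: the blind forecast that the transition state would be central holds: the saddle point is central. On the forming bond: the blind forecast of 2.05 Å for C9-O5 at the transition state came out 0.04 Å too long, which counts as a hit. On the breaking bond: the forecast of 2.10 Å for C7-O5 came out 0.27 Å too long. On the barrier: the blind forecast of 36.0 kcal/mol for the barrier in electronic energy above the minimum at the reactant end of the path at ωB97M-V/def2-TZVP//B3LYP-D3(BJ)/def2-SVP in the gas phase came out 21.7 kcal/mol too low.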